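Exam question: what happens, bond by bond and in energy, when the thiol `[SH:5]Cc1cccc(Cl)c1` meets the carbonyl oxide `[O-:7][O+:8]=[C:6]1CCC1`?

Answer: at the reactant end of the path every bond is still as drawn in the two partners. The carbonyl oxide carries a four-membered carbon ring, and C6, one atom of that ring, is doubly bonded to O8. O8 bears a formal positive charge and is singly bonded to O7, which bears a formal negative charge. The thiol holds H5 on S5, and S5 is joined through a methylene group to a benzene ring with a chlorine atom in the meta position.

The step as drawn is `C1C[C:6](=[O+:8][O-:7])C1.Clc1cccc(C[SH:5])c1>>Clc1cccc(C[S:5][C:6]2([O:8][OH:7])CCC2)c1`. The step drawn here, read from left to right, is an addition of the S-H bond of a single thiol molecule across a carbonyl oxide, computed in the gas phase. Reading the two sides against each other, C6-S5 forms, O7-H5 forms and S5-H5 breaks, so two bonds form and one breaks. C6-O8 drops to a single bond. H5 thus passes from S5 to O7, and C6 ends up bonded to S5, to O8 and to its two ring neighbours. O8 and O7 stay joined, and the drawn product carries no formal charges.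

The path itself is next. Unless something else is named, barriers are counted from the complex of the two partners and given in electronic energy, in the gas phase, at B3LYP-D3(BJ)/def2-SVP. By bond order is meant the Wiberg bond order in the IAO basis. The path runs in one stage.

Where on the path does the transition state lie? The transition state is reached at 20% of the stretch of the path in which the bonds change. How far have the bonds come there, judged as a whole? Judged by how far the bond changes have come at the transition state, 27% on average (under 40% early, over 60% late), the transition state is early; the per cent of the stretch says where it lies on the way, which is another measure. How high is the transition state? The calculation gives a barrier of 3.8 kcal/mol at B3LYP-D3(BJ)/def2-SVP in the gas phase, in electronic energy, above the complex of the two partners. Beside it stands a barrier of 5.7 kcal/mol at ωB97M-V/def2-TZVP//B3LYP-D3(BJ)/def2-SVP in the gas phase, in electronic energy, above the complex of the two partners.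

Look now at H5, between S5 and O7: the point at 25% of the stretch of the path in which the bonds change has an electronic energy at B3LYP-D3(BJ)/def2-SVP in the gas phase of 1.3 kcal/mol above the complex of the two partners, with 2.70 Å for C6-S5 (bond order 0.38), 1.12 Å for O7-H5 (0.55), 1.77 Å for S5-H5 (0.37). Do O7-H5 and S5-H5 change together or one after the other? Along the path O7-H5 and S5-H5 change together. For H5, O7-H5 is half changed at 23% of the stretch of the path in which the bonds change, and S5-H5 is half changed at 24% of that stretch. And where does C6-S5, the new bond to the ring carbon, stand on that scale? C6-S5 is half changed at 33% of that stretch.

The bond to watch now is C6-S5, between the sulfur of the thiol and the ring carbon: the point at 74% of the stretch of the path in which the bonds change has an electronic energy at B3LYP-D3(BJ)/def2-SVP in the gas phase of 16.6 kcal/mol below the complex of the two partners, with 2.13 Å for C6-S5 (bond order 0.81), 0.99 Å for O7-H5 (0.78), 2.21 Å for S5-H5 (0.11). The point at 74% of that stretch is not the path's end: its energy stands 14.5 kcal/mol above the minimum at the product end of the path. The step comes out with a reaction energy of -31.1 kcal/mol at B3LYP-D3(BJ)/def2-SVP in the gas phase, in electronic energy, between the minima at the two ends of the path.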